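Begin with the bonds, as the step sets them out: `c1c[c:4]([Br:2])ccc1/N=N\C1=C2CCCCN2CCC1.[Cu:3]<-1([N:1]2CCCC2=O)<-[n]2c(-c3cc(cc[n]13)C(C)(C)C)cc(C(C)(C)C)cc2>>[Cu:3]<-1([N:1]2CCCC2=O)(<-[n]2c(-c3cc(cc[n]13)C(C)(C)C)cc(cc2)C(C)(C)C)([c:4]1ccc(/N=N\C2CCCN3C=2CCCC3)cc1)[Br:2]`. In the drawing Cu3-C4 and Cu3-Br2 form, and C4-Br2 breaks. What happens here is the cleavage of an aryl-halogen bond at a neutral copper complex, an oxidative addition. In the starting complex Cu3 bears di-tert-butylbipyridine and a deprotonated pyrrolidinone. The nitrogen N1 lies in the lactam ring, bonded to its carbonyl carbon, and each pyridine ring of the other ligand carries a tert-butyl group. The origin of both energies and geometries is OrbMol v2 (a neural network potential). The aryl ring holds Br2 on C4 and, at the para position, an azo link to a fused ring pair with its nitrogen at the ring junction and a carbon-carbon double bond beside the azo link. The two molecules make up one complex at the start, and the aryl halide is not yet bound to Cu3 at the start, and its approach is part of the climb.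

The forecaster had the structures, the type of step, the method and a remark on the start, but no number. It took Cu3 for an electron-rich centre, fed by the neutral bipyridine and by the anionic N1, the stronger donor of the pair, and it set the tert-butyl groups aside as too remote to hinder the reaction site. It reasoned that copper resists the trivalent state, its d shell being tightly held, and that a stacked encounter contact at the start had to be partly given up, which together pointed to a substantial barrier. The azo group seemed able to help the metal donate into the antibonding orbital of C4-Br2, though the enamine-like ring beyond it offset part of that gain, and bromide counted as a poorer leaving group than iodide. The product looked crowded and charge-separated, with nothing around it to stabilise it, and the forecaster placed it above the start even though the new bonds recovered much of the cost. It judged that an uphill step pointed to a fairly late, three-centred saddle point, with Cu3-C4 already almost a bond and C4-Br2 well stretched.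

The calculation supplies the answer to set beside this reasoning. All three points were computed with paired spins, as a singlet. OrbMol v2 approximates ωB97M-V/def2-TZVPD; a small network trained at this level on similar steps corrected the electronic energies. Zero-point energy is left out of the electronic energies. Barriers are counted from the starting minimum, in gas-phase electronic energy. The step demands a climb of 25.7 kcal/mol to the saddle point. Just one starting conformer and arrangement of the partners was followed. The step ends 21.2 kcal/mol above its start, leaving an activation barrier of 4.5 kcal/mol for the way back. Marked against these energies, the forecast of 28.0 kcal/mol for the barrier lay 2.3 kcal/mol too high, and the guess for end minus start, 11.0 kcal/mol, lay 10.2 kcal/mol too low.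

The geometry comes next, starting with the bond that breaks. C4-Br2 is 1.90 Å before the step, 2.29 Å at the transition state and 2.89 Å after the step. Cu3-C4 passes from 2.01 Å at the transition state to 1.90 Å after the step, and Cu3-Br2 is 2.35 Å at the saddle point and 2.29 Å after the step. Cu3-N1 moves from 2.00 Å at the saddle to 1.91 Å after the step. The angle C4-Cu3-Br2 moves from 63° in the transition state to 87° after the step, and the angle N1-Cu3-C4 runs from 102° at the saddle to 89° after the step. Two distances remain to be graded against the forecast. The guess for Cu3-C4 in the transition structure, 1.98 Å, lay 0.03 Å too short, and on C4-Br2 at the saddle point the forecaster named 2.15 Å, which is 0.14 Å too short. Copper holds one nitrogen of the chelating ligand only loosely at the end of this step.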